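One group separates the two reactions, and it is worth pinning down exactly where it stands. The diene `C1=CC2(C=C1)CC2` meets `O=CCF` in the fluoro member and `COCCC=O` in the methoxymethyl member. Everything else in the two pairs of molecules is identical. With labels, the fluoro reaction is drawn as `C1CC12[CH:1]=[CH:6][CH:5]=[CH:8]2.FC[CH:2]=[O:3]>>FC[C@@H:2]1[C@H:1]2C3(CC3)[C@H:8]([CH:5]=[CH:6]2)[O:3]1`.

What must happen at the atoms? Two bonds form, C1-C2 and C8-O3. C2-O3 drops to a single bond, as do C1-C6 and C5-C8, and C6-C5 rises to a double bond. The varied group stands on the methylene attached to C2. That places it one atom away from a carbon that gains a bond, and on no reacting atom itself.

This leaves several things to establish. Does one group's exchange for the other alter the barrier at all, and by how much? How do the two new bonds stand at the saddle point in each member? Where does each reaction end?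

The barrier comes before anything else. The setting, unless another is named: electronic energy, ωB97M-V/def2-TZVP//B3LYP-D3(BJ)/def2-SVP, the gas phase, with a barrier measured from the separated molecules. Going through the pair, from the methoxymethyl member to the fluoro member the barrier in electronic energy above the separated molecules at ωB97M-V/def2-TZVP//B3LYP-D3(BJ)/def2-SVP in the gas phase goes down by 5.3 kcal/mol, from 23.7 kcal/mol to 18.4 kcal/mol.

A barrier is one number for a whole event, and the bonds need a look of their own. By bond order is meant the Wiberg bond order in the IAO basis, at B3LYP-D3(BJ)/def2-SVP.

Start at C2, the carbon that carries the methylene: how does C1-C2 stand against C8-O3? C1-C2 is further along than C8-O3 at the transition state of the fluoro member. And in the methoxymethyl member? At the transition state of the methoxymethyl member, C1-C2 is further along than C8-O3.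

An ordering of two bonds still gives no measure of how far each has come, so each needs its own figure, and the sceptic also wants the evenness of the pair. The two members are about the same in the mean share of their change in bond order that the two forming bonds have made, the share of its change in bond order that C1-C2 has made, the share of its change in bond order that C8-O3 has made and the synchronicity, all at the transition state.

Where on the path does the saddle point lie? The transition state is central in both members.

Then the far end of the path: what separates products from starting molecules in each member? The reaction energy in electronic energy between the separate, relaxed molecules of the two sides at ωB97M-V/def2-TZVP//B3LYP-D3(BJ)/def2-SVP in the gas phase for the fluoro member, -10.9 kcal/mol, is lower than that for the methoxymethyl member, -8.0 kcal/mol.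

One check remains, on the method. The energies from the method that supplied the geometries offer a second view of the pair. The barrier in electronic energy above the separated molecules at B3LYP-D3(BJ)/def2-SVP in the gas phase for the fluoro member, 14.6 kcal/mol, is lower than that for the methoxymethyl member, 20.5 kcal/mol.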